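How high is the barrier when an aryl group and ethylene sit on one palladium? Start with the drawing: `[Pd:4]<-1([c:3]2cc(F)c(cc2OC2CCCC2)N2C(=O)CN(C)CC2=O)(<-[CH2:5]=[CH2:6]1)([Br:1])<-[P:2](C(C)(C)C)(C(C)(C)C)C>>[Pd:4]1([Br:1])(<-[c:3]2([CH2:5][CH2:6]1)c(cc(c(F)c2)N1C(CN(C)CC1=O)=O)OC1CCCC1)<-[P:2](C)(C(C)(C)C)C(C)(C)C`. What happens here is the shift of an aryl carbon from palladium to a bound alkene. Before anything else, look at the aryl ring on C3: the carbon next to C3 carries a cyclopentyloxy group, another ring carbon carries fluorine, and a third carries a nitrogen belonging to a six-membered ring with two carbonyl groups and a second nitrogen bearing a methyl group. The coordinates and energies rest on the neural network potential OrbMol v2. Arrows in the drawing mark ligand atoms that lend electrons to the metal, and neighbouring carbons with arrows are held side-on as one unit. In the starting complex Pd4 carries di-tert-butylmethylphosphine and bromide. As drawn, C3-C5 forms, Pd4-C5 breaks, C5-C6 drops from a double to a single bond, Pd4-C6 becomes an ordinary single bond and Pd4-C3 loosens. In the end drawing, Pd4, C3, C5 and C6 make a four-membered ring. At the end C3 still fills a site on Pd4, and the drawing gives this looser hold as an arrow. On Pd4, C3 lies opposite Br1 at the start and C6 opposite P2 at the end; forms with the ligands rearranged were not examined. The alkene starts in the plane of the other ligands, so no turn from an upright form is in the barrier.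

The forecaster had the drawing, the kind of step, the method and a note on the starting form, but no number. The forecaster first noted that the complex was neutral, which made it less electrophilic than a cationic analogue and pointed to a moderate barrier. It reasoned that the strongly donating phosphine weakened the metal's hold on the alkene, while the crowding around palladium favoured the closing of the angle at the transition state. The aryl ring, it thought, could turn and use its pi cloud to migrate, which helped. It judged that the alkoxy group added some steric pressure but also enriched C3, making it a better migrating group, whereas the remote fluorine and imide withdrew only slightly. The forecaster reasoned that trading a side-on alkene bond and a metal-aryl bond for a carbon-carbon sigma bond and a metal-alkyl bond was clearly downhill. For the saddle point it pictured a three-centre migration, with the aryl carbon stretching only a little from the metal.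

Now for the calculation. OrbMol v2 imitates ωB97M-V/def2-TZVPD, and a small network trained at this level on like steps corrected the electronic energies. Energies first, then distances. Numbers mean gas-phase electronic energy, counted from the starting minimum. This step has a 15.0 kcal/mol barrier. The barrier comes from a single initial conformer. Counted from the start, the final form is 1.6 kcal/mol lower, and the calculation also gives 16.6 kcal/mol for the reverse step. The guess for the barrier, 16.0 kcal/mol, lay 1.0 kcal/mol too high. On the end minus the start the forecaster offered -16.0 kcal/mol, which is 14.4 kcal/mol too low.

On to the distances, starting with the alkene carbons. Before the step Pd4-C5 is 2.41 Å, at the saddle point 2.39 Å, after the step 2.64 Å. Pd4-C6 goes from 2.08 Å in the transition structure to 2.03 Å after the step. C6-C5 passes from 1.35 Å through 1.42 Å at the saddle to 1.51 Å. The phosphine and the bromide stay on the metal throughout. Pd4-P2 is 2.32 Å before the step, 2.39 Å at the transition state and 2.44 Å after the step. Pd4-Br1 moves from 2.54 Å through 2.48 Å in the transition state to 2.44 Å. Last come the atoms at the heart of the migration. C3-C5 passes from 2.67 Å before the step to 1.93 Å in the transition structure and to 1.52 Å after the step. On C3-C5 at the saddle the forecaster said 2.03 Å, which is 0.10 Å too long. Before the step Pd4-C3 is 2.02 Å, at the transition state 2.13 Å. For Pd4-C3 at the saddle point the guess, 2.13 Å, equals what was computed.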